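`FC(F)(F)[C:7]#[N+:8][N-:3][CH:4]=[CH2:6]`

What changes in this ring closure when the trifluoromethyl group on C7 gives way to a (trimethylsilyl)methyl group?

Both reactions keep the same reacting chain, drawn here for the trifluoromethyl member: `FC(F)(F)[C:7]#[N+:8][N-:3][CH:4]=[CH2:6]>>FC(F)(F)[C:7]1=[N:8][N:3]=[CH:4][CH2:6]1`. In both, the chain runs from C7 through N8 and N3 to C4 and on to C6, and its two ends join. The drawn product holds a five-membered ring. C7-C6 forms, C4-C6 drops to a single bond, and N3-C4 rises to a double bond. C7-N8 goes from a triple bond to a double bond as drawn.

Only the group on C7 differs. That atom gains a bond, so the change stands directly on a reacting atom, and neither next to one nor further off.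

Three questions are open. Does the barrier of the step respond to this group? What happens at the new bond, on the very atom that carries the group? Where does each step end?

What follows is electronic energy at ωB97M-V/def2-TZVP on geometries from B3LYP-D3(BJ)/def2-SVP in the gas phase wherever nothing else is named, with each barrier counted from the minimum at the reactant end of the path. Turning to the step itself, from the (trimethylsilyl)methyl member to the trifluoromethyl member the barrier in electronic energy above the minimum at the reactant end of the path at ωB97M-V/def2-TZVP//B3LYP-D3(BJ)/def2-SVP in the gas phase goes up by 1.1 kcal/mol, from 13.2 kcal/mol to 14.3 kcal/mol.

Now the transition states, one bond at a time. The bond to ask about is the new one, C7-C6. In the optimised structures, C7-C6 at the transition state of the (trimethylsilyl)methyl member, 2.39 Å, and that bond at the transition state of the trifluoromethyl member, 2.41 Å, are about the same.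

Next comes the place of each transition state on the path. Bond orders are Wiberg bond orders in the IAO basis, at B3LYP-D3(BJ)/def2-SVP. Along the path of each reaction, the transition state is early in both members.

Both steps end in the ring drawn above, each with its own group on C7. The reaction energy in electronic energy between the minima at the two ends of the path at ωB97M-V/def2-TZVP//B3LYP-D3(BJ)/def2-SVP in the gas phase for the (trimethylsilyl)methyl member, -47.0 kcal/mol, is higher than that for the trifluoromethyl member, -53.2 kcal/mol.

What barriers do the two members show on the method used for the geometries? The trifluoromethyl member comes to a barrier of 17.8 kcal/mol in electronic energy above the minimum at the reactant end of the path at B3LYP-D3(BJ)/def2-SVP in the gas phase for the trifluoromethyl member. The (trimethylsilyl)methyl member comes to a barrier of 16.6 kcal/mol in electronic energy above the minimum at the reactant end of the path at B3LYP-D3(BJ)/def2-SVP in the gas phase for the (trimethylsilyl)methyl member.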